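`CCO/[C:3](=[CH:5]\COC[CH:4]=[CH2:9])[CH:2]=[CH2:8]`

Read from the drawing, the reactant carries an ethoxy group on C3. C3 is joined by a double bond to C5 and by a single bond to C2, and C2 is doubly bonded to the terminal methylene carbon C8. From C5 a chain of a methylene, an ether oxygen and a second methylene runs to C4, which is doubly bonded to the terminal methylene carbon C9. As drawn, the step is `CCO/[C:3](=[CH:5]\COC[CH:4]=[CH2:9])[CH:2]=[CH2:8]>>CCO[C:3]1=[CH:2][CH2:8][CH2:9][C@@H:4]2COC[C@@H:5]21`. As drawn, from left to right, this step is an intramolecular Diels-Alder reaction. Two bonds form, C5-C4 and C8-C9. C3-C2 rises to a double bond, C5-C3 drops to a single bond, C2-C8 drops to a single bond and C4-C9 drops to a single bond. The drawn product holds a six-membered ring of carbon atoms fused to a five-membered ring that contains the ether oxygen.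

In what follows, by bond order is meant the Wiberg bond order in the IAO basis, by charge the IAO charge. The forecaster reasoned that the ethoxy group would concentrate nucleophilic character at C5. It reasoned that the short tether would hold C5 and C4 close and that C8 and C9 would swing in last. The forecaster concluded that C5-C4 would stand ahead of C8-C9 at the transition state. Nothing in the structure should make the closure of C8-C9 a separate second phase, so one stage was expected with no intermediate. The forecaster judged that the plain terminal alkene and the ethoxy-bearing diene should need a barrier eased by the tether. The transition state should sit roughly midway in bond development.

For the energies, energies are given in electronic energy at B3LYP-D3(BJ)/def2-SVP in the gas phase and a barrier is counted from the minimum at the reactant end of the path, unless something else is named. The bonds to watch along the path are C5-C4 and C8-C9. 2% of the way along the stretch of the path in which the bonds change, the electronic energy at B3LYP-D3(BJ)/def2-SVP in the gas phase lies 9.7 kcal/mol above the minimum at the reactant end of the path; C5-C4 measures 2.67 Å (bond order 0.05), C8-C9 measures 2.75 Å (0.06).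

Where along this stretch does the transition state lie? The transition state lies at 43% of the stretch of the path in which the bonds change. The blind forecast that the transition state would be central does not hold: at the transition state the two forming bonds stand, on average, at 33% of their change in bond order; under 40% counts as early and over 60% as late, so it is early; the per cent of the stretch measures something else, the place on the way.

Do C5-C4 and C8-C9 change together or one after the other? At the transition state, C8-C9 and C5-C4 are about equally far along. C5-C4 has made half of its change by 55% of the stretch of the path in which the bonds change, and C8-C9 has made half of its change by 52% of that stretch. Turning to the sequence, the blind forecast that C5-C4 would change before C8-C9 along the path stays open: the calculation does not settle it.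

How high is the transition state? The calculation gives a barrier of 23.6 kcal/mol above the minimum at the reactant end of the path, in electronic energy at ωB97M-V/def2-TZVP//B3LYP-D3(BJ)/def2-SVP in the gas phase. The path's own energies give a barrier of 18.3 kcal/mol above the minimum at the reactant end of the path, in electronic energy at B3LYP-D3(BJ)/def2-SVP in the gas phase. The blind forecast of 22.0 kcal/mol for the barrier in electronic energy above the minimum at the reactant end of the path at B3LYP-D3(BJ)/def2-SVP in the gas phase came out 3.7 kcal/mol too high. As for the shape of the profile, the blind forecast that the path would run in one stage holds: the path has a single stage.

The same two bonds, C5-C4 and C8-C9, are the ones to read on the descent. 98% of the way along the stretch of the path in which the bonds change, the electronic energy at B3LYP-D3(BJ)/def2-SVP in the gas phase lies 27.7 kcal/mol below the minimum at the reactant end of the path; C5-C4 measures 1.71 Å (bond order 0.90), C8-C9 measures 1.62 Å (0.97). The point at 98% of that stretch is not the path's end: its energy stands 15.9 kcal/mol above the minimum at the product end of the path. The step comes with a -43.6 kcal/mol reaction energy between the minima at the two ends of the path, in electronic energy at B3LYP-D3(BJ)/def2-SVP in the gas phase.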